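`O[CH:4]=[O:7].C=[CH:1][N:2](C)C`

I start with the bonds. N2-C4 forms. C1-O7 forms. N2-C1 breaks. Those are the bonds that form or break, read off the labelled reaction `O[CH:4]=[O:7].C=[CH:1][N:2](C)C>>C=[CH:1][O:7][CH:4](O)[N:2](C)C`.

Now the molecules. One partner is `O[CH:4]=[O:7]`. Its carbon C4 carries a hydroxyl group, a hydrogen and the doubly bonded oxygen O7. The other partner is `C=[CH:1][N:2](C)C`. Here C1 is one end of a vinyl group, and it is joined to N2, which also carries two methyl groups. In the product `C=[CH:1][O:7][CH:4](O)[N:2](C)C` the vinyl group hangs on O7, and the dimethylamino group sits on C4. I note that C4 is then drawn with four single bonds, to O7, to the hydroxyl oxygen, to N2 and to hydrogen. C4-O7 drops to a single bond.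

I trace the reacting atoms round: N2, C4, O7, C1, and back to N2. They form a ring of four atoms at the transition state.

What do I want to know? Where on the path does the transition state lie? How long are the three changing bonds there? Do the bonds change as one, or in sequence? How high is the barrier?

I need conventions before any number. On bonding, by bond order is meant the Wiberg bond order in the IAO basis. On energies, what follows is electronic energy at B3LYP-D3(BJ)/def2-SVP in the gas phase wherever nothing else is named, with each barrier counted from the complex of the two partners.

I go to the top of the path. There I look at three bonds of the ring at once, the two that are being made and the one that is being given up. In the optimised path, 66% into the stretch of the path in which the bonds change, the electronic energy at B3LYP-D3(BJ)/def2-SVP in the gas phase stands at 67.0 kcal/mol above the complex of the two partners; N2-C4 is 1.53 Å long (bond order 0.83), C1-O7 is 1.73 Å long (0.54), N2-C1 is 1.71 Å long (0.65).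

That point is the summit, and its position answers my question about location. Indeed the transition state comes at 66% of the stretch of the path in which the bonds change.

Next, the sequence. Nitrogen is involved in two of the changes. It takes up C4 and it lets go of C1. I ask about those two events. The calculation finds that along the path N2-C1 lags behind N2-C4. Then I ask about the two new bonds, the one to nitrogen and the one to oxygen. Here along the path C1-O7 lags behind N2-C4.

I move on to the product end. What I look at now is whether the vinyl carbon C1 has been handed over to O7, and how distant N2 has become from it. I also want the energy at that place. Computed for this end, 99% into the stretch of the path in which the bonds change, the electronic energy at B3LYP-D3(BJ)/def2-SVP in the gas phase stands at 35.0 kcal/mol above the complex of the two partners; N2-C4 is 1.43 Å long (bond order 1.00), C1-O7 is 1.40 Å long (0.98), N2-C1 is 2.27 Å long (0.06).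

One question is left, the height of the barrier. The path's own summit means a barrier in electronic energy above the complex of the two partners at B3LYP-D3(BJ)/def2-SVP in the gas phase that comes to 67.0 kcal/mol. On the same geometries, a second treatment of the energy yields a barrier in electronic energy above the complex of the two partners at ωB97M-V/def2-TZVP//B3LYP-D3(BJ)/def2-SVP in the gas phase that comes to 60.7 kcal/mol.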